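Notes to self, two drawings to start: `CC(C[CH:8](C)C)[C:10](O)=[O:6]>>CC1C[C:8](C)(C)[C:10]1(O)[OH:6]` is the first reaction and `C=C(O)[C:9](=[O:12])[CH2:2][CH:4]=C>>C=C(O)[C:9]([O:12][CH:4]=C)=[CH2:2]` is the second reaction.

Between the carboxylic acid that closes a cyclobutane ring onto its own carboxyl carbon and the ketone whose vinyl group moves from carbon to oxygen, which has the higher barrier in electronic energy and which in free energy, and by how much does the gap between them change from the one kind of energy to the other?

Start with the first reaction. Its reactant, `CC(C[CH:8](C)C)[C:10](O)=[O:6]`, is an open-chain carboxylic acid. Walk along the chain from the acid end. C10 is the carboxyl carbon, holding the carbonyl oxygen O6 and a hydroxyl group. Next comes a methine carbon with a methyl group on it, then a methylene, then C8, which holds two methyl groups and the hydrogen H8.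

Now the changes, atom by atom. C8-H8 breaks, and H8 goes over to the carbonyl oxygen, where O6-H8 forms. In the same step C8-C10 forms, and that new bond ties the far branch of the chain back onto the carboxyl carbon. C10-O6 drops to a single bond.

Read the product, `CC1C[C:8](C)(C)[C:10]1(O)[OH:6]`, round its ring: C10, C8, the methylene, the methine, and back to C10. That is a ring of four carbons, all of them from the old chain. C8 keeps its two methyl groups and has lost its hydrogen. C10 now holds two hydroxyl groups: the old one, and a new one made of O6 and H8. So the carbonyl is gone, and a cyclobutane with a pair of hydroxyl groups on one ring carbon stands in its place.

Now the second reaction. Its reactant, `C=C(O)[C:9](=[O:12])[CH2:2][CH:4]=C`, is a ketone with two different arms on the carbonyl carbon C9, which holds O12 in a double bond. One arm is an enol unit: a carbon bearing a hydroxyl group and a terminal methylene. The other arm is the methylene C2, and C2 carries C4, the inner carbon of a vinyl group.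

Here C4-C2 breaks and C4-O12 forms, so the vinyl group moves from carbon to oxygen. C9-C2 rises to a double bond. C9-O12 drops to a single bond.

The product, `C=C(O)[C:9]([O:12][CH:4]=C)=[CH2:2]`, is a vinyl ether: O12 links C9 to C4, and C2 is now a terminal methylene on C9. The enol unit comes through untouched. The molecule stays an open chain, now with three carbon-carbon double bonds and no carbonyl.

Now the two drawings next to each other. In both, a carbonyl carbon stands at the centre of the change, and its double bond to oxygen is gone at the end. In both, the reacting atoms form a ring of four atoms at the saddle point. In the acid that ring is made of C8, C10, O6 and H8. In the ketone it is made of C4, C2, C9 and O12.

The acid hands a hydrogen from carbon to oxygen, and the ketone hands a vinyl group from carbon to oxygen. The acid ends as a ring, the ketone as an open chain. The acid's hydrogens sit on its methyl groups, the methine, the methylene, the hydroxyl group and C8. The ketone's sit on the hydroxyl group, the enol's terminal methylene, C2, C4 and the end of the vinyl group. The acid chain is saturated apart from its carbonyl, and the ketone carries two further carbon-carbon double bonds.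

Side by side, in the first reaction a hydrogen is among the atoms whose bonds form or break, in the second reaction none is; both start from one molecule and end as one; the two are paired because their electronic barriers lie within 5.0 kcal/mol, their heavy atoms within three, they share no molecule and are not of one class.

Each barrier is counted from the minimum at the reactant end of the path; all stand at ωB97M-V/def2-TZVP on geometries from B3LYP-D3(BJ)/def2-SVP in the gas phase. Zero-point and thermal terms come from a frequency calculation at B3LYP-D3(BJ)/def2-SVP, at 298.15 K.

From electronic energy to free energy, the first reaction's barrier in kcal/mol reads 91.4 (electronic energy), 86.7 (zero-point energy added), 86.4 (enthalpy), 87.9 (free energy, harmonic, 1 atm), 87.3 (free energy, low modes after Grimme, 1 M).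

The second reaction's barrier in kcal/mol: electronic energy 86.9; with zero-point energy 84.2; enthalpy 84.0; free energy (harmonic, 1 atm) 85.1; free energy (low modes after Grimme, 1 M) 84.7.

A move of the standard state from 1 atm to 1 M changes neither free-energy barrier: one species goes in and one saddle point comes out in each reaction. Apart from the standard state, the last step moves the first reaction's barrier by about -0.6 and the second's by about -0.5 kcal/mol: the low modes' treatment after Grimme.

In electronic energy the first reaction's barrier is the higher by 4.5 kcal/mol, in free energy (low modes after Grimme, 1 M) by 2.6 kcal/mol: the gap has shrunk by 1.9 kcal/mol. Zero-point energy gives -2.0, the step to enthalpy -0.1, the step to free energy +0.4 and the last step -0.2 kcal/mol to the first reaction's barrier less the second's; a plus raises the first reaction's barrier against the second's. The largest of the four parts is that of zero-point energy; among pairs of this kind (a hydrogen at the changing bonds in one reaction alone; both from one molecule to one) chosen as this one is, computed alike, in which one step leads at all, it is that step in 74 of every 100. Adding zero-point energy moves the first reaction's barrier by -4.7 and the second reaction's by -2.7 kcal/mol: the first reaction's step is the lower.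

In the acid, C8-H8 is the bond that breaks, and it sits on C8, the branch point at the end of the chain away from the carboxyl group.

Counted off the drawings, the first reaction has fourteen bonds to hydrogen at its start and the second eight. Above 2,500 cm-1 the first reaction has fourteen modes in the reactant and thirteen at the saddle point, the second eight and eight; in both the first count equals the number of bonds to hydrogen atoms; the first reaction has one such mode fewer at its saddle point and one bond to hydrogen that breaks, C8-H8; the second reaction has none fewer and none that breaks. Of the two zero-point steps the modes above 2,500 cm-1 give -4.5 in the first reaction and +0.6 kcal/mol in the second, the lower in the first reaction; all other modes together give -0.2 in the first and -3.3 kcal/mol in the second. In this pair, as in 79 of 100 of its kind, the lower zero-point step is that of the reaction with a hydrogen among the atoms whose bonds form or break; here every pair of the kind is counted, whichever step leads, and only the two zero-point steps are compared. In the first reaction one stretch of a bond to hydrogen, a mode above 2,500 cm-1, is there in the reactant and not at the saddle point: that of the bond that breaks; its zero-point energy comes off the barrier; the modes above 2,500 cm-1 put 5.1 kcal/mol between the two zero-point steps, and all other modes together close 3.1 kcal/mol of that gap again.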